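Which groups sit on or next to the reacting atoms of `CC(=O)[C:9]#[N+:7][O-:3].C[C:1]#[C:6]C=O>>CC(=O)[c:9]1[n:7][o:3][c:1](C)[c:6]1C=O`? On the left stand two molecules, the nitrile oxide `CC(=O)[C:9]#[N+:7][O-:3]` and the alkyne `C[C:1]#[C:6]C=O`; on the right stands one, `CC(=O)[c:9]1[n:7][o:3][c:1](C)[c:6]1C=O`. C9, the carbon of the nitrile oxide, carries an acetyl group, whose carbonyl carbon is bonded directly to C9. C1, one end of the alkyne, carries a methyl group. C6, the other end, carries a formyl group, whose carbonyl carbon is bonded directly to C6. Each of these three carbons thus bears one carbon substituent and no hydrogen, while N7 and O3 bear no substituent at all.

The step drawn here, read from left to right, is a 1,3-dipolar cycloaddition of a nitrile oxide to an alkyne.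

What does each molecule bring to the step? The nitrile oxide brings a chain of three atoms, C9, N7 and O3, with a triple bond C9-N7 and a single bond N7-O3. As drawn, N7 has a formal positive charge and O3 a formal negative charge. The alkyne brings its two carbons, C1 and C6, joined by a triple bond.

Which atoms become joined? Two bonds form: C9-C6 and O3-C1. The carbon that bears the acetyl group thus meets the carbon that bears the formyl group, and the oxygen of the nitrile oxide meets the carbon that bears the methyl group.

What becomes of the bonds already there? Every atom on the left is still present on the right, and no bond is drawn as broken. C9-N7 is a triple bond on the left and a ring bond on the right. C6-C1 is likewise a triple bond on the left and a ring bond on the right. N7-O3 is drawn as a single bond on both sides, and the two formal charges are gone from the drawn product.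

What does the product hold? Its ring runs through C9, N7, O3, C1 and C6, and C9-C6 closes it. The acetyl group stays on C9, the methyl group on C1 and the formyl group on C6. At the saddle point, the reacting atoms C9, N7, O3, C1 and C6 form a ring of five atoms.

Counted from the complex of the two partners, the energies are electronic, at B3LYP-D3(BJ)/def2-SVP in the gas phase; how far a bond has come is measured by the share made of its change in Wiberg bond order from end to end of the path. The step has a barrier of 17.4 kcal/mol and a reaction energy of -78.6 kcal/mol. The saddle point has C9-C6 at 2.25 Å (bond order 0.23) and O3-C1 at 2.45 Å (bond order 0.16). The 118 steps of its class, computed alike, have a median of 18% for how far the two forming bonds have come at the saddle point, and eight of ten lie between 16% and 20%; here it is 16% on the mean: this step lies at the lower edge of that span, within a point of its end. These steps split at their median reaction energy, -76.2 kcal/mol: the more downhill half has its saddle points at a median of 17%, the other half at 19%: in this class the bonds have come less far at the saddle points of the more downhill steps; this step is of the more downhill half. Three classes, computed alike and ordered by their median reaction energies, each with that median and, behind it, the median of how far the bonds have come at its saddle points: this step's own class, 118 steps: -76.2 kcal/mol, 18%; 342 steps of the kind a [2+2] cycloaddition of a ketene with a carbonyl compound to a beta-lactone: -30.7 kcal/mol, 34%; 42 steps of the kind a Chugaev elimination: +2.6 kcal/mol, 45%. A next step of this step's class has 2 points to allow for around the class's median: eight of ten or more of its steps keep within that; less far the more downhill that next step is.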